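I start with what the forecaster had in front of it. It could see the structures, the bonds that change, the level and the medium. It could see no number of the calculation. Here is the step: `C/[CH:5]=[CH:8]/[CH2:6][O:4]/[CH:9]=[CH:3]\c1ccc(Cl)cc1>>C[C@@H:5]([CH:8]=[CH2:6])[C@H:3](c1ccc(Cl)cc1)[CH:9]=[O:4]`. The step drawn here, read from left to right, is a Claisen-type [3,3]-sigmatropic rearrangement of an allyl vinyl or allyl aryl ether, sulfide or amine.

I read the left side carefully. O4 sits between C6 and C9. C9 is double-bonded to C3, and C3 bears the chloroaryl ring. C6 is joined to C8, C8 is double-bonded to C5, and C5 bears the methyl group. On the right side, C3 and C5 are bonded to each other. C9 is now an aldehyde carbon, double-bonded to O4. C6 is a terminal methylene, double-bonded to C8. So O4-C6 breaks and C3-C5 forms. C9-O4 rises to a double bond, C6-C8 rises to a double bond, C3-C9 drops to a single bond and C8-C5 drops to a single bond. I commit to that reading.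

Now to the forecaster's reasoning. The forecaster reasoned that the product would gain a carbonyl in place of a carbon-carbon double bond. It expected a strongly exergonic step. It judged that such a step should have a central transition state. The breaking carbon-oxygen bond should be stretched but not yet far gone. The forming carbon-carbon bond should still be long. It guessed a length for each. The forecaster assumed that the ordered cyclic transition state would cost entropy against the flexible reactant. The forecaster judged that the substituents would give mild assistance. It guessed a barrier from those two points.

Enough structure. I turn to the energies. Energies are given in free energy (low modes after Grimme, 1 atm) at ωB97M-V/def2-TZVP//B3LYP-D3(BJ)/def2-SVP in the gas phase and a barrier is counted from the reactant at its lowest located minimum, unless something else is named. For the whole step the calculation has a reaction energy that comes to -13.6 kcal/mol in free energy (low modes after Grimme, 1 atm) between the reactant and the product, each at its lowest located minimum at ωB97M-V/def2-TZVP//B3LYP-D3(BJ)/def2-SVP in the gas phase. The step faces a barrier that comes to 29.8 kcal/mol in free energy (low modes after Grimme, 1 atm) above the reactant at its lowest located minimum at ωB97M-V/def2-TZVP//B3LYP-D3(BJ)/def2-SVP in the gas phase. The blind forecast of 27.0 kcal/mol for the barrier in free energy (low modes after Grimme, 1 atm) above the reactant at its lowest located minimum at ωB97M-V/def2-TZVP//B3LYP-D3(BJ)/def2-SVP in the gas phase turned out 2.8 kcal/mol too low.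

On to the geometry. At the transition state the reacting atoms form a ring of six atoms, C3, C9, O4, C6, C8 and C5, in a chair. The saddle point carries a single imaginary frequency of 323i cm-1. The path runs in one stage. For the forming bond the calculation has a C3-C5 distance of 1.57 Å at the product end of the path and a C3-C5 distance of 2.52 Å at the transition state. The forecast of 2.25 Å for C3-C5 turned out 0.27 Å too short. The breaking bond runs from an O4-C6 distance of 1.43 Å at the reactant end of the path to an O4-C6 distance of 2.07 Å at the transition state. The forecast of 1.95 Å for O4-C6 turned out 0.12 Å too short, which counts as a hit.

How far has each bond come? By bond order is meant the Wiberg bond order in the IAO basis, by charge the IAO charge, at B3LYP-D3(BJ)/def2-SVP. I read a C3-C5 bond order of 0.23 at the transition state beside an O4-C6 bond order of 0.32. Around the ring I read a C9-O4 bond order of 1.46 and a C6-C8 bond order of 1.46. Next to these stand a C3-C9 bond order of 1.41 and a C8-C5 bond order of 1.48. Charge comes next, on the atoms of the breaking bond. I set a charge of -0.33 e on O4 at the reactant end of the path beside a charge of -0.44 e on O4 at the transition state. The partner atom has a charge of -0.04 e on C6 at the reactant end of the path and a charge of -0.14 e on C6 at the transition state. Back to the two main bonds. Of the stretching of the two forming and breaking bonds in the imaginary mode, O4-C6 makes up 63%. At the transition state, C3-C5 is less advanced than O4-C6. Along the path O4-C6 changes before C3-C5. C3-C5 stands at 25% of its change in bond order at the transition state, and O4-C6 stands at 65% of its change in bond order. On average the two forming and breaking bonds stand at 45% of their change in bond order. The calculation also assigns a synchronicity of 0.55 at the transition state. The blind forecast that the transition state would be central holds: this is a central transition state.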